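Which bonds have to be made and broken in `C=CC[N+:1](=[CH2:3])[O-:7].COC[C:4]#[CH:6]>>C=CC[N:1]1[CH2:3][C:4](COC)=[CH:6][O:7]1`? Two bonds form: C3-C4 and O7-C6. No bond breaks as drawn. C3-N1 drops to a single bond, and C4-C6 drops to a double bond.

What does each reactant bring to these changes? The nitrone `C=CC[N+:1](=[CH2:3])[O-:7]` carries a formal positive charge on N1 and a formal negative charge on O7. C3 is its methylene end, doubly bonded to N1, and an allyl group stands on N1. The alkyne `[CH:6]#[C:4]COC` has a triple bond between C4 and C6. C6 bears a hydrogen atom, and C4 bears the methoxymethyl group.

Which end meets which? The labels pair C3 with C4 and O7 with C6. So the methylene carbon attaches to the alkyne carbon that bears the methoxymethyl group, and the oxygen attaches to the terminal alkyne carbon.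

What structure comes out? The product is `C=CC[N:1]1[CH2:3][C:4](COC)=[CH:6][O:7]1`, with a ring running through N1, C3, C4, C6 and O7. Its formal charges are gone. N1 is neutral, with three single bonds: to the allyl group, to C3 and to O7. C3 is a ring methylene between N1 and C4. The double bond between C4 and C6 lies inside the ring, C4 keeps the methoxymethyl group and C6 keeps its hydrogen atom. N1-O7 is drawn as a single bond on both sides of the arrow. The double bond of the allyl group is also drawn alike on both sides.

What does the path look like between these ends? The calculation treats this as one step with one saddle point. There the reacting atoms form a ring of five atoms: N1, C3, C4, C6 and O7.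

How high is the barrier on this step?

Each number in a solvent rests on single points at the gas-phase geometries, in electronic energy at B3LYP-D3(BJ)/def2-SVP, and is set against the gas phase; the barrier is counted from the complex of the two partners; up to 0.5 kcal/mol counts as about the same. The calculation finds a barrier of 15.2 kcal/mol in the gas phase.

For acetonitrile, the conductor-like model raises the barrier by 0.7 kcal/mol; SMD raises it by 0.1 kcal/mol: the second counts as about the same as in the gas phase. For toluene, the conductor-like model raises the barrier by 0.4 kcal/mol; SMD leaves it unchanged to the tenth of a kcal/mol: both count as about the same as in the gas phase. In the conductor-like model the barrier comes out about the same in acetonitrile and in toluene: 0.3 kcal/mol apart.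

And what of the atoms in the ring at the saddle point, N1, C3, C4, C6 and O7?

Charges are IAO charges. The labelled atoms are N1 and O7 of the nitrone unit, its methylene carbon C3, and the alkyne carbons C4 and C6; at them C3-C4 and O7-C6 form, C3-N1 drops to a single bond and C4-C6 drops to a double bond. The labelled atoms bear 0.26 e less charge, whatever its sign, at the transition state than at the reactant end of the path. In every 100 steps computed alike whose labelled atoms bear over 0.10 e less charge, signs aside, at the transition state, acetonitrile in the conductor-like model lowers the barrier in 31, raises it in 31 and leaves it about the same in 38: this step belongs to the 31 with the higher barrier; in SMD acetonitrile leaves this step's barrier about the same.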